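`[CH:4]#[N+:6][O-:8].CO[C:7]1=[CH:5]CCC1=O`

In what way does a methoxy group on C7, in place of a methyl group, change the barrier and the transition state of the cycloaddition of `[CH:4]#[N+:6][O-:8]` onto a ring double bond?

The ring partners are `CO[C:7]1=[CH:5]CCC1=O`, the methoxy member, and `C[C:7]1=[CH:5]CCC1=O`, the methyl member. Each is a five-membered ring in which C7 and C5 share the double bond and C7 stands next to the ketone carbon. The varied group sits directly on C7, an atom that gains a bond. Two bonds form, C4-C5 and O8-C7, and the reacting atoms make up a ring of five atoms.

From the structures one would expect the methoxy group to act as the stronger donor. The forecaster reasoned that the lone pair of the methoxy oxygen would push electron density through the double bond onto C5. That should make C5 a better partner for C4. The forecaster also expected O8 to gain stabilisation from the methoxy oxygen on its approach to C7. Against this, the conjugation of the methoxy group with the double bond would be lost, and its lone pairs would repel the incoming O8. The forecaster judged that the two gains would outweigh the loss of conjugation. The forecaster expected the methoxy member to have the lower barrier, and it guessed a figure for the gap.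

The level is ωB97M-V/def2-TZVP//B3LYP-D3(BJ)/def2-SVP in the gas phase and the energies are given in electronic energy, unless something else is named; a barrier is counted from the separated molecules. The blind forecast that the methoxy member would have the lower barrier holds: the barrier in electronic energy above the separated molecules at ωB97M-V/def2-TZVP//B3LYP-D3(BJ)/def2-SVP in the gas phase for the methoxy member, 13.3 kcal/mol, is lower than that for the methyl member, 15.6 kcal/mol. In the calculation, the barrier in electronic energy above the separated molecules at ωB97M-V/def2-TZVP//B3LYP-D3(BJ)/def2-SVP in the gas phase of the methoxy member lies 2.3 kcal/mol below that of the methyl member. On its size, the blind forecast of 2.0 kcal/mol for the gap by which the methoxy member would lie below the other, both barriers taken in electronic energy above the separated molecules at ωB97M-V/def2-TZVP//B3LYP-D3(BJ)/def2-SVP in the gas phase, came out 0.3 kcal/mol too small, which counts as a hit. The barrier in electronic energy above the separated molecules at B3LYP-D3(BJ)/def2-SVP in the gas phase for the methoxy member, 6.1 kcal/mol, is lower than that for the methyl member, 10.1 kcal/mol.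

Now the two transition states. C7 carries the changed group, and the bond that closes there is O8-C7. O8-C7 at the transition state of the methoxy member, 2.65 Å, is longer than that bond at the transition state of the methyl member, 2.48 Å. For C4-C5, at the other end of the dipole, the optimised structures have a C4-C5 distance of 2.14 Å at the transition state of the methyl member and a C4-C5 distance of 2.17 Å at the transition state of the methoxy member.

By bond order is meant the Wiberg bond order in the IAO basis, at B3LYP-D3(BJ)/def2-SVP. The mean share of their change in bond order that the two forming bonds have made at the transition state of the methyl member, 26%, and that at the transition state of the methoxy member, 21%, are about the same. Bond by bond, at the transition state of the methyl member, O8-C7 is less advanced than C4-C5, and at the transition state of the methoxy member, O8-C7 is less advanced than C4-C5. The synchronicity at the transition state of the methoxy member, 0.55, is smaller than that at the transition state of the methyl member, 0.70. As for the position on the path, the transition state is early in both members.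

The step ends in the products `CO[C@]12ON=C[C@H]1CCC2=O` and `C[C@]12ON=C[C@H]1CCC2=O`. At that end of the path, the reaction energy in electronic energy between the separate, relaxed molecules of the two sides at ωB97M-V/def2-TZVP//B3LYP-D3(BJ)/def2-SVP in the gas phase for the methyl member, -42.7 kcal/mol, is higher than that for the methoxy member, -45.6 kcal/mol.

How does the O8-C7 distance at the transition state go with the barrier in this pair?

In this pair the lower barrier in electronic energy above the separated molecules at ωB97M-V/def2-TZVP//B3LYP-D3(BJ)/def2-SVP in the gas phase goes with the longer O8-C7 distance at the transition state.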